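The forecaster's first thought on seeing `c1(C(F)(F)F)[n+]([O-])c2c[c:3]([Cl:2])c(cc2[n+](c1C(c1cccs1)=O)[O-])Cl.c1n[n-:7]cc1>>FC(c1[n+]([O-])c2c[c:3](-[n:7]3cccn3)c(cc2[n+]([O-])c1C(c1cccs1)=O)Cl)(F)F.[Cl-:2]` was that the benzo ring should be strongly activated. As drawn, the step is an attack of an anion at an aromatic carbon that carries a halogen. In the substrate `[n+]1(c2cc([c:3](cc2[n+]([O-])c(C(F)(F)F)c1C(=O)c1sccc1)[Cl:2])Cl)[O-]`, C3 bears Cl2, and the pyrazolide `n1ccc[n-:7]1` offers N7. C3-N7 forms and C3-Cl2 breaks, which gives `c1sc(cc1)C(c1[n+](c2c([n+](c1C(F)(F)F)[O-])cc(-n1cccn1)c(Cl)c2)[O-])=O` and chloride `[Cl-]`.

The forecaster reasoned that the two ring nitrogen oxide groups would withdraw electron density from the benzo ring. It reasoned that the trifluoromethyl group and the ketone on the pyrazine ring would help. The forecaster expected negative charge entering at C3 to spread into the nitrogen oxide system and toward the carbonyl group. The neighbouring chlorine should add an inductive pull at C3. The forecaster judged the pyrazolide to be a delocalised anion that should be less reactive than a simple amide anion but still potent.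

The forecaster thought the anion would already be held against the ring before the climb. It reasoned that part of the driving force would be spent there, and that this should keep the barrier from vanishing. The forecaster concluded that a good leaving group and an excellent acceptor should hold the barrier down.

The forecaster reasoned that the ring could hold the charge well. It pictured a transition state resembling the addition adduct, with the new bond largely formed and the old bond only partly stretched. C3-Cl2 was expected to be clearly lengthened beyond a normal aryl carbon-chlorine bond. The forecaster expected C3-N7 to stay clearly longer than a finished bond, given a weakly basic nucleophile and a fairly early attack.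

Now for the calculation. The source of geometries and energies is OrbMol v2, which is a neural network potential. One note before any energy: gas-phase electronic energy is meant, measured from the complex of both partners, unless said otherwise.

The computation returns a barrier that comes to 7.9 kcal/mol. On the height of that climb, the blind guess of 11.0 kcal/mol for the barrier was 3.1 kcal/mol too high. The step as drawn comes with a -34.3 kcal/mol reaction energy between the path's two minima, with the products still together as one complex. The barrier belongs to a single starting conformer.

Next come the two partners and their bonds at the saddle point. For these, Wiberg bond orders and charges are those of GFN2-xTB. On the partners, the pyrazolide has given up charge at the transition state, and the substrate has taken up charge at the saddle point.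

Take the new bond. The product side has a C3-N7 separation of 1.42 Å at the path's product end. The saddle point shows C3-N7 with a bond order of 0.35 at the transition state and C3-N7 measuring 2.05 Å in the transition structure. As for this distance, the forecast of 1.82 Å for C3-N7 lay 0.23 Å too short.

That leaves the bond to chlorine. The reactant side has a C3-Cl2 length of 1.73 Å at the reactant end of the path. The saddle point shows C3-Cl2 with a bond order of 0.96 at the transition state and C3-Cl2 measuring 1.75 Å at the saddle point. The guess of 2.08 Å for C3-Cl2 ended up 0.33 Å too long. The potential approximates ωB97M-V in def2-TZVPD. A shift fitted to DFT on related steps lowered the energy of the saddle point by three tenths of a kcal/mol.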